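`COC[C:8](=[O:7])[SiH3:9]`

Which bonds have to be made and broken between Si9, C8 and O7 in `COC[C:8](=[O:7])[SiH3:9]>>COC[C:8][O:7][SiH3:9]`, and what sits at these atoms?

As drawn, from left to right, this step is a 1,2-shift of silicon from carbon to oxygen in an acylsilane.

Si9-O7 forms and Si9-C8 breaks, and C8-O7 drops to a single bond. In the reactant, C8 is a carbonyl carbon with three partners: O7 through the double bond, Si9, and a methylene carbon that bears a methoxy group. Si9 carries three hydrogens, and O7 has C8 as its sole partner. In the product, O7 bridges C8 and Si9. C8 is now a carbene carbon, with two partners, O7 and the methylene carbon, and no formal charge.

Nothing was optimised in a solvent model: the gas-phase geometries are kept, and the energy in such a model is computed on them as they are; the barriers told here are electronic energies, all at B3LYP-D3(BJ)/def2-SVP; barriers are heights above the reactant at its lowest located minimum. For this step the calculation gives a barrier of 39.7 kcal/mol in the gas phase and of 40.2 kcal/mol in a conductor-like polarizable continuum model of acetonitrile: the change of medium shifts the barrier by +0.5 kcal/mol. Taking the 105 counted steps of the class together, this change of medium moves the barrier by +1.0 kcal/mol in the median; +0.2 kcal/mol to +1.7 kcal/mol covers eight of ten steps; this step is one of the counted; it lies within that span. Where a further step of this class comes in, add 1.0 kcal/mol to its barrier in the gas phase to estimate the one in the conductor-like model of acetonitrile; that estimate has a margin of 0.8 kcal/mol, the farthest that the span runs from its median; such a margin leaves the continuum model's own error aside; at 0.8 kcal/mol the margin is over half of the median's 1.0 kcal/mol: the rule says which way the barrier shifts rather than how far. On the present step 39.7 kcal/mol plus 1.0 kcal/mol comes out at 40.7 kcal/mol; in the conductor-like model of acetonitrile the calculation finds 40.2 kcal/mol, a distance of 0.5 kcal/mol, inside the margin; the barrier in the gas phase, left as it is, lies just as far from the value computed in the conductor-like model of acetonitrile, 0.5 kcal/mol. B3LYP-D3(BJ)/def2-SVP puts this step's gas-phase barrier too high: on the same geometries ωB97M-V/def2-TZVP gives 32.2 kcal/mol.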